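The question is how high the barrier of the step `COC(=O)C[N:4](C)C.CC(=O)[CH2:2][Br:6]>>COC(=O)C[N+:4](C)(C)[CH2:2]C(C)=O.[Br-:6]` stands and what its transition state looks like. The forecaster's first thought on seeing the structures was a back-side attack of N4 on C2 that would push out bromide. As drawn, from left to right, this step is a Menshutkin reaction (an amine with an alkyl halide). Partner A is `COC(=O)C[N:4](C)C`, which bears N4, and partner B is `CC(=O)[CH2:2][Br:6]`, which bears C2 and Br6.

N4 bears two methyl groups and a methylene that carries the ester group. C2 is a methylene between the ketone carbonyl and Br6. N4-C2 forms and C2-Br6 breaks, so two neutral molecules give a cation with a positive N4 and a bromide anion.

The forecaster reasoned that the carbonyl next to C2 would lower the barrier markedly below that of a simple primary alkyl bromide. It argued that a p-type orbital on C2 at the transition state should overlap with the carbonyl pi system. The carbonyl should also make C2 more electrophilic. The ester group one carbon away from N4 should draw electron density away inductively and leave the amine somewhat less nucleophilic than a plain trialkylamine. The forecaster concluded that these influences would partly offset each other, with the barrier still clearly below that of an unactivated alkyl bromide. The forecaster judged that carbonyl conjugation and the polar medium would keep the transition state from sliding very late. It pictured a central transition state, fairly symmetric in bond orders. It guessed a length for each of the two changing bonds from that picture.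

Now the calculation. In the computed reaction, the path has a single stage. Its saddle point shows a single imaginary frequency of 400i cm-1. Of the stretching of the two forming and breaking bonds in the imaginary mode, N4-C2 makes up 57%, and of the stretching of the two forming and breaking bonds in the imaginary mode, C2-Br6 makes up 43%.

Next come the bonds themselves. Partner B enters with C2-Br6 measuring 1.99 Å at the reactant end of the path. The computed structure has C2-Br6 measuring 2.42 Å at the transition state, and the forecast of 2.45 Å for C2-Br6 is 0.03 Å longer than the calculated value and counts as a hit. The cation on the product side carries N4-C2 measuring 1.51 Å at the product end of the path. Between the two ends, the optimised geometry has N4-C2 measuring 2.23 Å at the transition state, and the forecast of 2.10 Å for N4-C2 is 0.13 Å shorter than the calculated value and counts as a hit.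

How far have the bonds come? For this question, by bond order is meant the Wiberg bond order in the IAO basis, by charge the IAO charge, at B3LYP-D3(BJ)/ma-def2-SVP (with p functions on hydrogen). The calculation assigns an N4-C2 bond order of 0.31 at the transition state and a C2-Br6 bond order of 0.50. These bond orders are less symmetric than the forecaster pictured. N4-C2 stands at 33% of its change in bond order, and C2-Br6 stands at 48% of its change in bond order. On average the two forming and breaking bonds stand at 40% of their change in bond order. The blind forecast that the transition state would be central holds: the transition state is central.

The charges of the two partners are the next thing to read. Partner A has given up 0.32 e of charge at the transition state, and partner B has taken up 0.32 e of charge at the transition state. For the bromine atom, the computed values are Br6 with a charge of -0.10 e at the reactant end of the path and Br6 with a charge of -0.50 e at the transition state.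

The energies remain. The level is ωB97M-V/def2-TZVP//B3LYP-D3(BJ)/ma-def2-SVP (with p functions on hydrogen) in a conductor-like polarizable continuum model of acetonitrile and the energies are given in electronic energy, unless something else is named; a barrier is counted from the separated molecules; the geometries were optimised in that medium too. The overall step comes out with a reaction energy in electronic energy between the separate, relaxed molecules of the two sides at ωB97M-V/def2-TZVP//B3LYP-D3(BJ)/ma-def2-SVP (with p functions on hydrogen) in a conductor-like polarizable continuum model of acetonitrile that comes to -19.0 kcal/mol. The final question is the height of the climb. Keeping the structures of the saddle point and of the minima on both sides as B3LYP-D3(BJ)/ma-def2-SVP (with p functions on hydrogen) gave them, the barrier in electronic energy above the separated molecules in a conductor-like polarizable continuum model of acetonitrile is 2.9 kcal/mol at B3LYP-D3(BJ)/ma-def2-SVP (with p functions on hydrogen), 4.3 kcal/mol at B3LYP-D3(BJ)/def2-TZVP, 7.6 kcal/mol at PBE0-D3(BJ)/def2-TZVP, 10.5 kcal/mol at ωB97X-D/def2-TZVP and 10.1 kcal/mol at ωB97M-V/def2-TZVP. The blind forecast of 15.5 kcal/mol for the barrier in electronic energy above the separated molecules at ωB97M-V/def2-TZVP//B3LYP-D3(BJ)/ma-def2-SVP (with p functions on hydrogen) in a conductor-like polarizable continuum model of acetonitrile lies 5.4 kcal/mol over the calculated value.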